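`[CH:6]#[N+:3][NH-:4].Clc1cccc([C:9]#[N:8])c1>>Clc1cccc(-[c:9]2[nH:4][n:3][cH:6][n:8]2)c1`

`[CH:6]#[N+:3][NH-:4].FC(F)(F)[C:9]#[N:8]>>FC(F)(F)[c:9]1[nH:4][n:3][cH:6][n:8]1`

Taken from left to right as drawn, the one reaction is a 1,3-dipolar cycloaddition of a nitrile imine to a cyano group and so is the other.

One thing differs between the two drawings: the group on C9, which is 3-chlorophenyl in the 3-chlorophenyl member and trifluoromethyl in the trifluoromethyl member. The left-hand side of each has two separate molecules. One is the same open chain in both members: C6 triple-bonded to N3 and N3 bonded to N4, with a formal plus on N3 and a formal minus on N4. C6 and N4 are its two ends. The other molecule carries the cyano group, C9 triple-bonded to N8, with the member's group on C9. The right-hand side of each has one neutral molecule, with a five-membered ring running C9, N4, N3, C6, N8 and back to C9. New on the right are two bonds, C6-N8 and N4-C9, which join the ends of the chain to the cyano group. Gone are the triple bonds C6-N3 and N8-C9; each of these atom pairs is a ring bond on the right, and the formal charges are gone as well. On both sides the changed group sits directly on C9, an atom whose bonds change. In the 3-chlorophenyl member the chlorine stands on the benzene ring, meta to the bond to C9; in the trifluoromethyl member the three fluorines stand on the carbon attached to C9.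

What is compared throughout is the electronic reaction energy in the gas phase; lower means further towards the negative; at 1.0 kcal/mol or less apart, two reaction energies are too close to call; either member's reaction energy is a difference between the separate, relaxed molecules of the two sides: right-hand side less left-hand side; the same structures, those optimised at B3LYP-D3(BJ)/def2-SVP, are used at both levels.

At B3LYP-D3(BJ)/def2-SVP the reaction energy of the 3-chlorophenyl member is -83.9 kcal/mol and that of the trifluoromethyl member -90.4 kcal/mol: a difference of 6.5 kcal/mol, and the trifluoromethyl member lies lower.

For the reaction energy at ωB97M-V/def2-TZVP the calculation returns -85.1 kcal/mol for the 3-chlorophenyl member and -92.4 kcal/mol for the trifluoromethyl member: the trifluoromethyl member is lower in reaction energy by 7.3 kcal/mol.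

Subtracting the 3-chlorophenyl member's reaction energy from the trifluoromethyl member's gives the energy of a formal exchange: the trifluoromethyl member's reaction forwards, the 3-chlorophenyl member's backwards.

From B3LYP-D3(BJ)/def2-SVP to ωB97M-V/def2-TZVP, -1.2 kcal/mol is the shift of the 3-chlorophenyl member's reaction energy and -2.0 kcal/mol that of the trifluoromethyl member's: the difference goes from -6.5 kcal/mol to -7.3 kcal/mol, a change of 0.8 kcal/mol.

In this class, where 30 pairs of 34 reactions are counted, a pair's difference changes by a median of 0.6 kcal/mol, against 2.0 kcal/mol for a reaction energy alone, both as sizes; in eight pairs out of ten the change is 1.1 kcal/mol or less; a lower member can be named at B3LYP-D3(BJ)/def2-SVP in 20 pairs: at ωB97M-V/def2-TZVP the same member is lower in 20, the other in none, and the call is too close in none; that count includes this pair.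

If a further pair from the class is to be judged, no correction is applied: the difference at B3LYP-D3(BJ)/def2-SVP is taken over at ωB97M-V/def2-TZVP, and eight times out of ten that misses by 1.1 kcal/mol or less; of the 20 ranked pairs the ranking survives in 20; single reaction energies are shifted at least twice as much, 2.0 kcal/mol against 0.6 kcal/mol in the median; the counts compare one setting with the other and give no verdict on either level.

Held against that rule, this pair's difference changes by 0.8 kcal/mol, within the rule's 1.1 kcal/mol; and the trifluoromethyl member keeps the lower reaction energy from B3LYP-D3(BJ)/def2-SVP to ωB97M-V/def2-TZVP.

How often such an estimate holds was counted on some computed cases of the class; for further cases it may hold less often.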